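`O=[c:2]1[o:1][n:7][c:3](-[c:5]2ccc(-c3ncco3)nc2)[o:8]1`

Which of the bonds C5-N7, C5-C3, N7-O1 and C2-O8 have to be made, and which broken? You can read that off the reaction as drawn: `O=[c:2]1[o:1][n:7][c:3](-[c:5]2ccc(-c3ncco3)nc2)[o:8]1>>O=[C:2]=[O:1].c1coc(-c2cc[c:5]([N:7]=[C:3]=[O:8])cn2)n1`. The step drawn here, read from left to right, is a loss of carbon dioxide from a dioxazolone to an isocyanate (the Lossen type).

Start on the left. The reactant `O=[c:2]1[o:1][n:7][c:3](-[c:5]2ccc(-c3ncco3)nc2)[o:8]1` is one molecule built from three rings joined by single bonds. Its dioxazolone ring has five members: two oxygens, one nitrogen and two carbons. Going round that ring, you meet C2, O1, N7, C3 and O8, and O8 closes back onto C2. C2 also carries a carbonyl oxygen outside the ring, an atom with no label. N7 carries no hydrogen and no substituent. C3 carries a pyridine ring, attached through the pyridine carbon C5. What else is on that pyridine? C5 stands one carbon away from the ring nitrogen, and the carbon on the other side of that nitrogen bears an oxazole ring, attached through the oxazole carbon between its oxygen and its nitrogen.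

What stands on the right? You find two molecules. One is carbon dioxide `O=[C:2]=[O:1]`, with C2 at its centre, O1 on one side and the carbonyl oxygen on the other. The other is the isocyanate `[O:8]=[C:3]=[N:7][c:5]1ccc(-c2ncco2)nc1`, where the chain runs C5, N7, C3, O8, with the pyridine and its oxazole at the C5 end.

Which bond is new? C5-N7 forms. Which are gone? C5-C3, N7-O1 and C2-O8 break, three bonds between them. C3-O8 rises to a double bond, and O1-C2 rises to a double bond.

One set of geometries, optimised at B3LYP-D3(BJ)/def2-SVP, serves both levels; electronic energies in the gas phase are used throughout; each reaction energy is taken between the separate, relaxed molecules of the two sides. For this step the calculation gives a reaction energy of -40.4 kcal/mol at M06-2X/def2-TZVP and of -38.8 kcal/mol at ωB97M-V/def2-TZVP: the reaction energy shifts by +1.6 kcal/mol. In this class, with 256 steps counted, shifts run from +1.4 kcal/mol to +1.9 kcal/mol in eight cases of ten, with a median of +1.6 kcal/mol; this step is among those counted and lies inside that span. Given a further step of the class, add 1.6 kcal/mol to the value at M06-2X/def2-TZVP, and the result estimates its reaction energy at ωB97M-V/def2-TZVP, give or take 0.3 kcal/mol (how far the span above reaches from its median); such a margin covers the move from one level to the other and says nothing of the error left at the second. Worked on this step, -40.4 kcal/mol plus 1.6 kcal/mol makes -38.8 kcal/mol: the value at ωB97M-V/def2-TZVP, to the tenth.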